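Which bonds change in `c1cc([C:11]2=[CH:5][CH2:4][CH2:12][CH:10]=[CH:8]2)ccn1.[CH:1]#[CH:7]>>c1cc(-[c:11]2[cH:8][cH:10][cH:12][cH:4][cH:5]2)ccn1.[CH2:1]=[CH2:7]`, and what barrier does this step have?

H4-C1 and H12-C7 have to be made; H4-C4 and C12-H12 have to be broken. The step drawn here, read from left to right, is a transfer of two hydrogens from a cyclohexadiene to an alkyne, drawn as one step.

The cyclohexadiene `[CH:10]1=[CH:8][C:11](c2ccncc2)=[CH:5][CH2:4][CH2:12]1` is a six-membered carbon ring, with C11, C5, C4, C12, C10 and C8 in that order round the ring. Its double bonds are C11-C5 and C10-C8. C4 and C12 are neighbouring methylene carbons joined by a single bond; H4 is one of the two hydrogens on C4, and H12 is one of the two on C12. C5, C10 and C8 bear one hydrogen each. C11 carries a pyridine ring, attached through the carbon opposite its nitrogen. The alkyne `[CH:1]#[CH:7]` is acetylene: C1 and C7 are joined by a triple bond, and each bears one hydrogen.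

The new ring in `[cH:12]1[cH:10][cH:8][c:11](-c2ccncc2)[cH:5][cH:4]1` is a benzene ring, in which C4-C12, C4-C5, C12-C10 and C8-C11 gain double-bond character, and C4 and C12 now bear one hydrogen each. The other product is ethylene, `[CH2:1]=[CH2:7]`, with a double bond C1-C7 and two hydrogens on each of C1 and C7.

The class here is one where two molecules meet at the saddle point; the barriers stand above the separated molecules, and B3LYP-D3(BJ)/def2-SVP supplied energies, geometries and harmonic frequencies, for ideal gases at 298.15 K, 1 atm each. A free energy of activation holds more than the electronic barrier: the changes in zero-point energy and thermal enthalpy, and the entropy change times minus the temperature. This step's barrier is 22.5 kcal/mol in electronic energy and 29.7 kcal/mol in free energy: a correction of +7.2 kcal/mol. The entropy term alone comes to +10.7 kcal/mol: at the saddle point two molecules move as one unit, and free motion has turned into vibration. The corrections of 46 counted steps of the class have a median of +7.6 kcal/mol; four fifths lie from +7.1 kcal/mol to +9.1 kcal/mol; the step told here lies inside that range. On a further step of the class add 7.6 kcal/mol to the electronic barrier and keep a margin of 1.5 kcal/mol: that held in at least four of five counted steps. This step's own sum, 30.1 kcal/mol, misses the computed 29.7 kcal/mol by 0.4 kcal/mol: inside the margin. With the geometries unchanged, a better level, ωB97M-V/def2-TZVP, gives this step an electronic barrier of 33.4 kcal/mol.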